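Start with the drawing: `C[Si](C)(C)[c:8]1o[cH:2][cH:1][cH:4]1.FC[CH:6]=[O:9]>>C[Si](C)(C)[C@:8]12O[C@H:2]([CH:1]=[CH:4]1)[O:9][C@@H:6]2CF`. Partner A is `C[Si](C)(C)[c:8]1[cH:4][cH:1][cH:2]o1`, which bears C1, C2, C4 and C8, and partner B is `[O:9]=[CH:6]CF`, which bears C6 and O9. The step drawn here, read from left to right, is a hetero-Diels-Alder reaction of a diene with a heterodienophile. The trimethylsilyl group sits on C8, one end of the diene, and C2, the other end, carries a hydrogen. The ring oxygen joins those two atoms. C4 stands next to C8 and C1 next to C2, and each of them carries a hydrogen. In partner B, C6 is the aldehyde carbon, with a hydrogen and the fluoromethyl group on it, and O9 is its oxygen. The fluorine sits on the carbon next to C6.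

Two bonds have to form: C8-C6 and C2-O9. C6-O9 drops to a single bond, C8-C4 drops to a single bond, C1-C2 drops to a single bond, and C4-C1 rises to a double bond. How close do the reacting atoms come at the saddle point, how far has each bond come, and which partner supplies the electrons?

The reacting atoms form a ring of six atoms at the transition state, and its shape is endo. The optimised structure has 1.87 Å for C8-C6 and 1.94 Å for C2-O9 at the transition state. The finished bonds come to a C8-C6 distance of 1.58 Å at the product end of the path and a C2-O9 distance of 1.45 Å.

How much bonding is there in those contacts? The bond orders are of Wiberg's kind, in the IAO basis and the charges are IAO charges, at B3LYP-D3(BJ)/def2-SVP. In the calculation, the bond order of C2-O9 at the transition state, 0.41, is smaller than that of C8-C6, 0.60. C8-C6 stands at 64% of its change in bond order at the transition state, and C2-O9 stands at 45% of its change in bond order. Inside the ring of partner A, the structure has a C4-C1 bond order of 1.64, beside a C8-C4 bond order of 1.18 and a C1-C2 bond order of 1.21. The old double bond of partner B shows a C6-O9 bond order of 1.30. This is a central transition state, and the path runs in one stage.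

Which way does the charge go? Partner A has given up 0.29 e of charge at the transition state, and partner B has taken up 0.29 e of charge at the transition state. The aldehyde oxygen starts as O9 with a charge of -0.37 e at the reactant end of the path and reaches O9 with a charge of -0.49 e at the transition state. The aldehyde carbon starts as C6 with a charge of 0.26 e at the reactant end of the path and reaches C6 with a charge of 0.12 e at the transition state. As for the frontier orbitals, the gap from the HOMO of partner A to the LUMO of partner B at B3LYP-D3(BJ)/def2-SVP, 4.9 eV, is smaller than the gap from the HOMO of partner B to the LUMO of partner A at B3LYP-D3(BJ)/def2-SVP, 7.5 eV.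

How high is the climb? The setting, unless another is named: electronic energy, ωB97M-V/def2-TZVP//B3LYP-D3(BJ)/def2-SVP, the gas phase, with a barrier measured from the separated molecules. The calculation arrives at a barrier that comes to 21.2 kcal/mol in electronic energy above the separated molecules at ωB97M-V/def2-TZVP//B3LYP-D3(BJ)/def2-SVP in the gas phase.

What does it cost to bend each partner into shape, and what comes back from their contact? The 31.2 kcal/mol of electronic energy to distort partner A, the 22.0 kcal/mol of electronic energy to distort partner B and the electronic interaction energy of -35.1 kcal/mol between them add up to the barrier of 18.1 kcal/mol in electronic energy above the separated molecules at B3LYP-D3(BJ)/def2-SVP in the gas phase.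

Where does the step end? It closes with a reaction energy of 1.9 kcal/mol in electronic energy between the separate, relaxed molecules of the two sides at ωB97M-V/def2-TZVP//B3LYP-D3(BJ)/def2-SVP in the gas phase.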